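Look at the reactant, `[CH2:6]=[C:1](/[CH:3]=[CH:5]\[CH3:9])Oc1ccccc1`, and see what sits around the reacting atoms. C1 carries the phenoxy oxygen, the methylene end C6 and the chain carbon C3. C3 is joined to C5, and C5 bears the methyl carbon C9 with H9 on it. The product is `[CH2:9]=[CH:5]/[CH:3]=[C:1](\[CH3:6])Oc1ccccc1`. What has to happen? The bond H9-C9 breaks and the bond H9-C6 forms. C1-C6 drops to a single bond, C3-C1 rises to a double bond, C5-C3 drops to a single bond, and C9-C5 rises to a double bond.

How high would you place the saddle point from the drawing alone? The forecaster pictured a hydrogen shared between the two chain ends in a cyclic arrangement. The forecaster reasoned that the cis double bond already puts the methyl group on the methylene side, so that only a rotation about the single bond of the diene would be needed. That rotation was expected to add a small cost. The oxygen substituent was expected to ease the shift somewhat relative to the bare diene. For the energy balance, the forecaster argued that the gain of a more substituted oxygen-bearing double bond should be offset by the loss of substitution on the other double bond, and that the step should be close to thermoneutral.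

Before any energy you need a convention: what follows is electronic energy at ωB97M-V/def2-TZVP on geometries from B3LYP-D3(BJ)/def2-SVP in the gas phase wherever nothing else is named, with each barrier counted from the reactant at its lowest located minimum. For this hydrogen shift the calculation finds a barrier of 37.8 kcal/mol in electronic energy above the reactant at its lowest located minimum at ωB97M-V/def2-TZVP//B3LYP-D3(BJ)/def2-SVP in the gas phase. On that climb, the blind forecast of 34.0 kcal/mol for the barrier in electronic energy above the reactant at its lowest located minimum at ωB97M-V/def2-TZVP//B3LYP-D3(BJ)/def2-SVP in the gas phase lies 3.8 kcal/mol under the calculated value. The blind forecast of -1.0 kcal/mol for the reaction energy in electronic energy between the separate, relaxed molecules of the two sides at ωB97M-V/def2-TZVP//B3LYP-D3(BJ)/def2-SVP in the gas phase lies 1.8 kcal/mol over the calculated value and counts as a hit.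

Is that the only number you may call the barrier? Walk through the kinds of energy. Zero-point energy is the vibrational energy that a molecule keeps even in its lowest vibrational state. With it included, going from electronic energy to electronic energy with zero-point energy at B3LYP-D3(BJ)/def2-SVP in the gas phase lowers the barrier, counted from the reactant at its lowest located minimum, by 2.6 kcal/mol. The next kind is enthalpy, where the same saddle point stands at a barrier of 34.3 kcal/mol in enthalpy above the reactant at its lowest located minimum at ωB97M-V/def2-TZVP//B3LYP-D3(BJ)/def2-SVP in the gas phase. Then comes free energy: going from electronic energy to free energy (harmonic, 1 atm) at B3LYP-D3(BJ)/def2-SVP in the gas phase lowers the barrier, counted from the reactant at its lowest located minimum, by 1.2 kcal/mol. What does the treatment of the low modes do? The outcome is a barrier of 36.2 kcal/mol in free energy (low modes after Grimme, 1 atm) above the reactant at its lowest located minimum at ωB97M-V/def2-TZVP//B3LYP-D3(BJ)/def2-SVP in the gas phase. And the standard state? There you read a barrier of 36.2 kcal/mol in free energy (low modes after Grimme, 1 M) above the reactant at its lowest located minimum at ωB97M-V/def2-TZVP//B3LYP-D3(BJ)/def2-SVP in the gas phase.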